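Let us write the step on the board, `CC(=O)/[CH:8]=[N+:9](\C)[CH2-:1].CO[C:6](C)=[CH2:5]>>CO[C@:6]1(C)[C@@H:8](C(C)=O)[N:9](C)[CH2:1][CH2:5]1`, and begin with the bonds. Two bonds form: C8-C6 and C1-C5. Nothing is drawn as breaking outright, yet C6-C5 and C8-N9 each drop to a single bond.

Now we look at the partners. In `[CH2-:1]/[N+:9](C)=[CH:8]/C(C)=O`, C8 bears a carbonyl group and is doubly bonded to N9, which carries a methyl group and the formal positive charge. C1 is a methylene end with the formal negative charge. In `[CH2:5]=[C:6](C)OC`, C5 is a methylene end, doubly bonded to C6, and C6 bears a methoxy group and a methyl group. C8 ends up joined to C6 and C1 to C5, so a five-membered ring closes through N9, and we arrive at `CO[C@@]1(C)CCN(C)[C@@H]1C(C)=O`. The step drawn here, read from left to right, is a 1,3-dipolar cycloaddition of an azomethine ylide to an alkene.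

None of this tells us the energies. How high is the barrier, and what becomes of that number when we change the level? The calculation locates an endo saddle point, with the carbonyl group s-cis to the reacting C8-N9 double bond, and this saddle point and the minima on both sides are optimised at B3LYP-D3(BJ)/def2-SVP. Every other level we name is a single point on those geometries.

The setting, unless another is named: electronic energy, B3LYP-D3(BJ)/def2-SVP, the gas phase, with a barrier measured from the separated molecules. We start with the level of the geometries, where the calculation arrives at a 4.1 kcal/mol barrier above the separated molecules, in electronic energy at B3LYP-D3(BJ)/def2-SVP in the gas phase. Between the two ends of the step, it has a reaction energy of -47.0 kcal/mol between the separate, relaxed molecules of the two sides, in electronic energy at B3LYP-D3(BJ)/def2-SVP in the gas phase.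

Next on the board is the level with the dispersion term left out and the basis set kept. For the saddle point, this single point gives a 15.0 kcal/mol barrier above the separated molecules, in electronic energy at B3LYP/def2-SVP//B3LYP-D3(BJ)/def2-SVP in the gas phase. For the two ends, we write down a reaction energy of -37.4 kcal/mol between the separate, relaxed molecules of the two sides, in electronic energy at B3LYP/def2-SVP//B3LYP-D3(BJ)/def2-SVP in the gas phase. What does the dispersion term contribute to the barrier? At B3LYP-D3(BJ)/def2-SVP, in electronic energy, the D3(BJ) dispersion term lowers the barrier, counted from the separated molecules, by 10.9 kcal/mol.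

Now we exchange the basis set and come to B3LYP/6-31G(d). The saddle point now stands at a 14.4 kcal/mol barrier above the separated molecules, in electronic energy at B3LYP/6-31G(d)//B3LYP-D3(BJ)/def2-SVP in the gas phase. The two ends are separated by a reaction energy of -39.2 kcal/mol between the separate, relaxed molecules of the two sides, in electronic energy at B3LYP/6-31G(d)//B3LYP-D3(BJ)/def2-SVP in the gas phase. And what is the shift against the level of the geometries? In electronic energy in the gas phase, the change from B3LYP-D3(BJ)/def2-SVP to B3LYP/6-31G(d)//B3LYP-D3(BJ)/def2-SVP raises the barrier, counted from the separated molecules, by 10.3 kcal/mol. Endo and exo go by the alkene's methyl group here, and not by its ether group.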